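The case is a single reaction: `N(C(c1cn(CC)c2nc(C)ccc2c1=O)=O)/N=C1\C(N(c2c1cccc2)C[CH:4]=[CH2:1])=O.[N+:6]([O-:5])#[C:8]C1CCCCC1>>c1ccc2N(C[C@H:4]3[CH2:1][C:8](C4CCCCC4)=[N:6][O:5]3)C(=O)/C(=N\NC(=O)c3cn(CC)c4c(c3=O)ccc(n4)C)c2c1`. The forecaster's first thought was that the methylene group between the alkene and the lactam nitrogen would leave the alkene unactivated, with only a mild inductive pull and no conjugation. It reasoned that the large remainder of the substrate should act on the step mainly through noncovalent contacts. The reaction is a cycloaddition of a nitrile oxide to a terminal alkene.

In the drawing, C1 is the terminal methylene carbon of the alkene, and C4 bears the methylene group on the lactam nitrogen. The nitrile oxide brings C8, N6 and O5, with the cyclohexyl group on C8. The new connections join C1 to C8 and C4 to O5, and C1-C4 falls to a single bond. In the product a new five-membered ring carries the cyclohexyl group.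

The forecaster saw the drawings, the changing bonds, the method and what was asked, but no number. The forecaster expected the cost to lie chiefly in the cyclohexyl group bending away from the linear dipole and in the loss of carbon-nitrogen triple-bond character. It expected an early and slightly asynchronous transition state, with C1-C8 ahead of C4-O5. It reasoned that the carbon-oxygen contact should be the longer of the two, partly because C4 bore the substituent and partly because the oxygen end would reach across a wider gap in such early geometries. It assumed that the dipole oxygen could bind the amide hydrogen or stack against the aromatic surfaces in the bound partners. It expected that this stabilization might carry only in part into the transition state, so that the barrier should rise above that of separated partners.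

A neural network potential named OrbMol v2 supplied energies and structures. The potential approximates ωB97M-V with def2-TZVPD. A small network taught on similar steps at the potential's target DFT level corrected geometries and energies alike. Gas-phase electronic energy is meant, measured from the partners' complex. The step as a whole carries an energy of reaction of -40.9 kcal/mol from one end of the path to the other. For the climb itself the computation yields a barrier of 19.3 kcal/mol. The blind guess of 16.0 kcal/mol for the barrier ended up 3.3 kcal/mol too low. The start is one located arrangement of the partners, in one conformer, which need not be the lowest.

GFN2-xTB gave both the charges and the Wiberg bond orders. Among the existing bonds, the alkene carries a bond order of 1.66 for C1-C4 in the transition state. The nitrile oxide shows a bond order of 2.09 for C8-N6 and a bond order of 1.36 for N6-O5.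

Now the bonds being made. The carbon-carbon bond of the product shows a C1-C8 separation of 1.51 Å at the path's product end. The saddle point itself has a bond order of 0.30 for C1-C8 in the transition state and a C1-C8 distance of 2.12 Å at the saddle. The forecast of 2.22 Å for C1-C8 turned out 0.10 Å too long. In the product the carbon-oxygen bond has C4-O5 of length 1.44 Å at the product end of the path. The saddle point gives this contact a bond order of 0.21 for C4-O5 at the saddle and a C4-O5 distance of 2.27 Å in the transition structure. The guess of 2.40 Å for C4-O5 ended up 0.13 Å too long.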